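The bonds at issue stand in the reaction as drawn, `C[Si](C)(C)[C@@:6]1(C)[CH2:9][C:7](=O)[O:1]1>>C[Si](C)(C)[C:6](C)=[O:1].O=[C:7]=[CH2:9]`: C9-C6 and O1-C7 break, while C9-C7 and C6-O1 each rise to a double bond. As drawn, from left to right, this step is a [2+2] cycloreversion of a beta-lactone to a ketene and a carbonyl compound.

The reactant, `C[C@:6]1([Si](C)(C)C)[CH2:9][C:7](=O)[O:1]1`, is the beta-lactone, and it holds one four-membered ring, made of three carbon atoms and one oxygen atom. Going round that ring by its labels, C6 is bonded to O1 and to C9, C9 is bonded to C7, and C7 closes the circuit through its bond to O1. C7 also carries a carbonyl oxygen outside the ring, which bears no label, and this carbon-oxygen bond is drawn double on both sides of the reaction. C9 is a methylene carbon with two hydrogens and no other group. C6 carries the substituents of the step: a methyl group and a trimethylsilyl group, whose silicon atom is bonded directly to C6. With O1 and C9 as its other neighbours, C6 bears four different groups and is drawn as a stereocentre.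

One molecule gives two. The first product, `C[C:6](=[O:1])[Si](C)(C)C`, is the carbonyl compound: it keeps C6 and O1, now joined by a double bond, and C6 keeps both its methyl group and its trimethylsilyl group, so silicon stands directly on the carbonyl carbon. The second product, `[CH2:9]=[C:7]=O`, is the ketene: C9 remains a methylene end, double-bonded to C7, and C7 is double-bonded to the oxygen it carried outside the ring.

The reacting atoms thus fall into two pairs, C6 with O1 and C7 with C9. The two bonds that break are those that join one pair to the other, and the two that rise to double bonds lie within the pairs. No hydrogen moves, no group passes from one atom to another, and neither reactant nor products carry a formal charge.

How far a bond has come means the share that it has made of its change in Wiberg bond order between the path's two ends; energies are electronic, at B3LYP-D3(BJ)/def2-SVP, in the gas phase, counted from the minimum at the reactant end of the path.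

49.1 kcal/mol up to the saddle point, +25.7 kcal/mol from end to end of the path.

The saddle point has C9-C6 at 2.44 Å (bond order 0.31) and O1-C7 at 1.56 Å (bond order 0.68).

At the saddle point the two breaking bonds have come 52% of their way on the mean; its class, 143 steps computed alike, has a median of 62%, with eight of ten from 55% to 68%: this step lies under the lower end of that span.

These steps split at their median reaction energy, +25.4 kcal/mol: the less uphill half has its saddle points at a median of 57%, the other half at 65%: in this class the bonds have come less far at the saddle points of the less uphill steps; this step is of the more uphill half.

From class to class: of the 87 classes computed alike, the third whose median reaction energies are the most downhill (-107.9 kcal/mol to -31.5 kcal/mol) has its classes' saddle points at a median of 27%, the middle third 39%, the third at the uphill end (-9.5 kcal/mol to +39.7 kcal/mol) 51%; this step's class, at +25.4 kcal/mol, is of the last third; for related steps textbooks know this direction, the more downhill the earlier the saddle point, as the Hammond postulate.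

In this step's class the bonds have come within 7 points of the class's median in eight of ten or more of the steps: so much to allow for on a next step of the class; less far the less uphill that next step is.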